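I start from the drawing: `[N-:4]=[N+:2]=[O:3].C[C:6]#[C:9]c1ccco1>>C[c:6]1[o:3][n:2][n:4][c:9]1-c1ccco1`. C6 carries a methyl group. C9, the other end of the triple bond, carries a furan ring. In the other molecule O3 and N4 are the two ends, with N2 between them, and neither end bears a substituent. The two ends of each molecule differ, so the pairing matters. The drawing joins O3 to C6 and N4 to C9. Two bonds form, O3-C6 and N4-C9. The product holds a five-membered ring, with the methyl group on C6 and the furan ring on C9.

As drawn, from left to right, this step is a 1,3-dipolar cycloaddition of nitrous oxide to an alkyne.

Now my questions. How high is the barrier of this one saddle point? What happens to that number when I change the kind of energy? What happens when I keep the structures and change the level?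

I fix my reading before any number: unless the sentence names something else, read every energy as electronic energy at ωB97M-V/def2-TZVP on geometries from B3LYP-D3(BJ)/def2-SVP in the gas phase and every barrier as measured from the separated molecules. The calculation gives a barrier that comes to 28.2 kcal/mol in electronic energy above the separated molecules at ωB97M-V/def2-TZVP//B3LYP-D3(BJ)/def2-SVP in the gas phase.

I take the kinds of energy one at a time. With the zero-point term I reach a barrier that comes to 29.0 kcal/mol in electronic energy with zero-point energy above the separated molecules at ωB97M-V/def2-TZVP//B3LYP-D3(BJ)/def2-SVP in the gas phase. On the geometry's own level, going from electronic energy to electronic energy with zero-point energy at B3LYP-D3(BJ)/def2-SVP in the gas phase moves the barrier, counted from the separated molecules, by 0.8 kcal/mol: the two values count as about the same.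

Enthalpy is next, and I note a barrier that comes to 28.2 kcal/mol in enthalpy above the separated molecules at ωB97M-V/def2-TZVP//B3LYP-D3(BJ)/def2-SVP in the gas phase. The same step on the geometry's own level reads alike: going from electronic energy to enthalpy at B3LYP-D3(BJ)/def2-SVP in the gas phase moves the barrier, counted from the separated molecules, by 0.0 kcal/mol: the two values count as about the same.

What comes next is the activation quantity that enters the rate constant, the gap between the saddle point and the starting molecules at a given temperature and pressure.

The harmonic treatment brings a barrier that comes to 40.7 kcal/mol in free energy (harmonic, 1 atm) above the separated molecules at ωB97M-V/def2-TZVP//B3LYP-D3(BJ)/def2-SVP in the gas phase. On the geometry's own level, going from electronic energy to free energy (harmonic, 1 atm) at B3LYP-D3(BJ)/def2-SVP in the gas phase raises the barrier, counted from the separated molecules, by 12.5 kcal/mol.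

Now I change the treatment of the low modes, and I have a barrier that comes to 40.3 kcal/mol in free energy (low modes after Grimme, 1 atm) above the separated molecules at ωB97M-V/def2-TZVP//B3LYP-D3(BJ)/def2-SVP in the gas phase. There, going from electronic energy to free energy (low modes after Grimme, 1 atm) at B3LYP-D3(BJ)/def2-SVP in the gas phase raises the barrier, counted from the separated molecules, by 12.1 kcal/mol.

The standard state is the last thing I change. I write down a barrier that comes to 38.8 kcal/mol in free energy (harmonic, 1 M) above the separated molecules at ωB97M-V/def2-TZVP//B3LYP-D3(BJ)/def2-SVP in the gas phase. Beside it I put a barrier that comes to 38.4 kcal/mol in free energy (low modes after Grimme, 1 M) above the separated molecules at ωB97M-V/def2-TZVP//B3LYP-D3(BJ)/def2-SVP in the gas phase. The matching shifts are these: going from electronic energy to free energy (harmonic, 1 M) at B3LYP-D3(BJ)/def2-SVP in the gas phase raises the barrier, counted from the separated molecules, by 10.6 kcal/mol, and going from electronic energy to free energy (low modes after Grimme, 1 M) at B3LYP-D3(BJ)/def2-SVP in the gas phase raises the barrier, counted from the separated molecules, by 10.2 kcal/mol.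

I go back to electronic energy and change the level alone. Keeping the structures of the saddle point and of the minima on both sides as B3LYP-D3(BJ)/def2-SVP gave them, the barrier in electronic energy above the separated molecules in the gas phase is 23.1 kcal/mol at B3LYP-D3(BJ)/def2-SVP, 31.5 kcal/mol at M06-2X/def2-TZVP, 23.8 kcal/mol at PBE0-D3(BJ)/def2-SVP, 26.3 kcal/mol at PBE0-D3(BJ)/def2-TZVP and 28.2 kcal/mol at ωB97M-V/def2-TZVP. I take the shifts one by one. From B3LYP-D3(BJ)/def2-SVP to PBE0-D3(BJ)/def2-SVP//B3LYP-D3(BJ)/def2-SVP the barrier, counted from the separated molecules, moves by 0.7 kcal/mol: the two values count as about the same; both barriers are in electronic energy in the gas phase. Then, from B3LYP-D3(BJ)/def2-SVP to PBE0-D3(BJ)/def2-TZVP//B3LYP-D3(BJ)/def2-SVP the barrier, counted from the separated molecules, rises by 3.2 kcal/mol; both barriers are in electronic energy in the gas phase. Then, from B3LYP-D3(BJ)/def2-SVP to M06-2X/def2-TZVP//B3LYP-D3(BJ)/def2-SVP the barrier, counted from the separated molecules, rises by 8.4 kcal/mol; both barriers are in electronic energy in the gas phase.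

I finish where the step leads, at `Cc1onnc1-c1ccco1`. The step shows a -41.1 kcal/mol reaction energy in electronic energy between the minima at the two ends of the path at B3LYP-D3(BJ)/def2-SVP in the gas phase. It also shows a -43.8 kcal/mol reaction energy in electronic energy between the minima at the two ends of the path at ωB97M-V/def2-TZVP//B3LYP-D3(BJ)/def2-SVP in the gas phase.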